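`CCC[C:5]#[N+:9][S-:6].C[C:1]#[C:3]C=O`

The bonds to name are C5-C1, S6-C3, C5-N9 and C1-C3, all four of them in `CCC[C:5]#[N+:9][S-:6].C[C:1]#[C:3]C=O>>CCC[c:5]1[n:9][s:6][c:3](C=O)[c:1]1C`. The step drawn here, read from left to right, is a 1,3-dipolar cycloaddition of a nitrile sulfide to an alkyne.

Which of the four are new? C5-C1 and S6-C3 are absent on the left and present on the right. Two bonds form, and each joins an atom of one reactant to an atom of the other.

Which of the four are old? C5-N9 and C1-C3 are both drawn as triple bonds on the left, and both stand as bonds of a ring on the right. Each stays between the same two atoms, and nothing in the step is drawn as breaking.

Which molecule brings C5 and S6? That is the nitrile sulfide `CCC[C:5]#[N+:9][S-:6]`. Its reacting part is a chain of three atoms, C5, N9 and S6, with a triple bond from C5 to N9 and a single bond from N9 to S6. The formal plus charge stands on N9 and the formal minus charge on S6. C5 and S6 are the two ends of that chain, and they are the atoms that take up the new bonds.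

Which molecule brings C1 and C3? That is the alkyne `C[C:1]#[C:3]C=O`, whose triple bond joins these two carbons.

What sits on the reacting atoms? N9 and S6 carry no group. C5 bears a propyl group, C1 bears a methyl group, and C3 bears an aldehyde group, with the carbonyl carbon bonded directly to C3.

Which end meets which carbon? C5, with its propyl group, is joined to C1, with its methyl group. S6 is joined to C3, with its aldehyde group.

What comes out? The two molecules become the single product `CCC[c:5]1[n:9][s:6][c:3](C=O)[c:1]1C`. It holds a five-membered ring of one sulfur, one nitrogen and three carbons, and it is drawn with no formal charges. Going round the ring, the atoms run C5, N9, S6, C3 and C1, and C5-C1 closes the circuit. The methyl-bearing C1 stands between the propyl-bearing C5 and the aldehyde-bearing C3, and S6 is bonded to both N9 and C3.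

At B3LYP-D3(BJ)/def2-SVP in the gas phase: electronic energies, counted from the complex of the two partners; a bond's progress is the share made of its change in Wiberg bond order between the path's two ends. 16.8 kcal/mol up to the saddle point, -68.7 kcal/mol from end to end of the path. The saddle point has C5-C1 at 2.25 Å (bond order 0.26) and S6-C3 at 2.81 Å (bond order 0.17). At the saddle point the two forming bonds have come 18% of their way on the mean; its class, 205 steps computed alike, has a median of 18%, with eight of ten from 16% to 20%: this step lies inside that span. Cut in two at their median reaction energy, -75.4 kcal/mol, these steps part so: the more downhill half has its saddle points at a median of 17%, the other half at 19%: in this class the bonds have come less far at the saddle points of the more downhill steps; this step is of the less downhill half. Three classes, computed alike and ordered by their median reaction energies, each with that median and, behind it, the median of how far the bonds have come at its saddle points: this step's class, 205 steps: -75.4 kcal/mol, 18%; a rearrangement of an isocyanide to a nitrile, 195 steps: -19.3 kcal/mol, 61%; a Chugaev elimination, 42 steps: +2.6 kcal/mol, 45%. Eight of ten or more of the steps of this step's class keep within 2 points of its median; allow for as much on a next step of the class; less far the more downhill that next step is.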